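What does it cost to close a ring on this substrate? Here is the reaction as drawn, with labels on the reacting atoms: `O=C(NC[C:2]#[CH:8])c1csc(C#Cc2ccccc2)n1.C1CCC([N:4]=[N+:7]=[N-:1])CC1>>O=C(NC[c:2]1[cH:8][n:4](C2CCCCC2)[n:7][n:1]1)c1csc(C#Cc2ccccc2)n1`. This is a cycloaddition of an azide to a terminal alkyne that gives the 1,4-triazole.

Read the structures with me. On the left, C2 and C8 are the two carbons of the terminal triple bond. C8 carries the hydrogen, and C2 carries the methylene group that ties it to the amide nitrogen. The substrate holds a second triple bond, between the five-membered ring with its sulfur and nitrogen and the phenyl ring, and that one stands unchanged on the right. In the azide, N4 bears the cyclohexyl ring, N7 is the central nitrogen and N1 is the terminal one. Which bonds form? Two: C8-N4 and C2-N1. Each joins one end of the alkyne to one end of the azide. No bond is drawn as breaking. The product carries a new five-membered ring.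

Before you look at the saddle point, one definition: Wiberg bond orders and charges were taken from GFN2-xTB. Now ask yourself three things. How long are the two new bonds at the saddle point? Are they equal? What has become of C8-C2, N4-N7 and N7-N1 there? A neural network potential named OrbMol v2 gave the energies and structures. The potential was built to copy ωB97M-V with def2-TZVPD. Geometries and energies both include a correction from a small network trained on related steps at the potential's target DFT level.

Take the lengths. C2-N1 at the transition state, 2.16 Å, is longer than C8-N4, 2.08 Å. And their bond orders? The calculation finds C8-N4 with a bond order of 0.29 at the transition state and C2-N1 with a bond order of 0.27.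

What about the alkyne carbons? You see C8-C2 with a bond order of 2.56. On the azide, the same structure has N4-N7 with a bond order of 1.45 beside N7-N1 with a bond order of 2.10.

Now back to the opening question. The scale is gas-phase electronic energy, from the two partners' complex. How high is it, then? For this step you have a barrier that comes to 26.4 kcal/mol. And the balance between the two sides? Here the calculation puts a reaction energy that comes to -63.1 kcal/mol between the two end minima. The start is one located arrangement of the partners, in one conformer, which need not be the lowest.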